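`CS(=O)(=O)[N:6]=[N+:5]=[N-:4].COB(OC)[C:1]#[CH:2]`

N6-C2 and N4-C1 are the two bonds to be made in `CS(=O)(=O)[N:6]=[N+:5]=[N-:4].COB(OC)[C:1]#[CH:2]>>COB(OC)[c:1]1[n:4][n:5][n:6](S(C)(=O)=O)[cH:2]1`. The step drawn here, read from left to right, is a 1,3-dipolar cycloaddition of an azide to an alkyne.

N6-N5, N5-N4 and C2-C1 all stay in place as links between their atoms, each inside the ring of the product. On the left, C2-C1 is a triple bond, and N6-N5 and N5-N4 are both drawn double.

Start with the azide. N6 is the nitrogen that carries the methanesulfonyl group, N5 is the central nitrogen with the formal positive charge, and N4 is the terminal nitrogen with the formal negative charge. On the alkyne, C1 carries the boron with its two methoxy groups, and C2 carries hydrogen. The drawn product keeps both of these arrangements: the sulfonyl group stays on N6 and the boron stays on C1. N6 therefore ends up joined to the carbon with the hydrogen, and N4 to the carbon with the boron. Each of the two nitrogen ends of the azide meets one alkyne carbon. The drawn product holds a five-membered ring.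

To follow these atoms along the path, two conventions are needed. Throughout, energies are given in electronic energy at B3LYP-D3(BJ)/def2-SVP in the gas phase and a barrier is counted from the complex of the two partners, unless something else is named. For the bonds named here, the bond orders are of Wiberg's kind, in the IAO basis. Along the path the bonds change in one stage.

The atoms to watch on the path are N6, C2, N4 and C1. At these four, the point at 26% of the stretch of the path in which the bonds change has an electronic energy at B3LYP-D3(BJ)/def2-SVP in the gas phase of 20.4 kcal/mol above the complex of the two partners, with 2.14 Å for N6-C2 (bond order 0.26), 2.31 Å for N4-C1 (0.23).

Where does the transition state lie? In the calculation, 31% of the stretch of the path in which the bonds change lies before the transition state.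

How high does the transition state stand? The calculation finds a barrier of 20.8 kcal/mol above the complex of the two partners, in electronic energy at B3LYP-D3(BJ)/def2-SVP in the gas phase. Beside it stands a barrier of 23.5 kcal/mol above the complex of the two partners, in electronic energy at ωB97M-V/def2-TZVP//B3LYP-D3(BJ)/def2-SVP in the gas phase.

And how far have the forming bonds N6-C2 and N4-C1 come at that saddle point? Early or late is judged here by the bond orders: on average the two forming bonds have come 24% of their way at the transition state (early under 40%, late over 60%), which makes it early; the place on the way, in per cent of the stretch, is a second measure.

The same four atoms, N6, C2, N4 and C1, are the ones to read on the descent, where the point at 75% of the stretch of the path in which the bonds change has an electronic energy at B3LYP-D3(BJ)/def2-SVP in the gas phase of 13.2 kcal/mol below the complex of the two partners, with 1.56 Å for N6-C2 (bond order 0.96), 1.75 Å for N4-C1 (0.90). From the point at 75% of that stretch the energy has 42.9 kcal/mol yet to fall to the minimum at the product end of the path. The step as drawn has a reaction energy of -56.1 kcal/mol between the minima at the two ends of the path, in electronic energy at B3LYP-D3(BJ)/def2-SVP in the gas phase.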